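The bonds to be made and broken are read from the reaction `N#CC/C=[C:8]1/[CH2:3][C:1](=O)[O:7]1>>N#CCC=[C:8]=[O:7].O=[C:1]=[CH2:3]`. As drawn, from left to right, this step is a [2+2] cycloreversion of a 4-alkylidene beta-lactone to two ketenes. Two ring bonds break, C3-C8 and C1-O7, and no bond forms between atoms that were unbonded. The reactant has a four-membered ring of C1, C3, C8 and O7. C1 is the carbonyl carbon, bonded to its exocyclic oxygen, to the ring oxygen O7 and to C3, a methylene carbon with two hydrogens. C8 is bonded to C3 and O7 and carries an exocyclic double bond to a methine carbon, which bears a cyanomethyl group. C3-C1 rises to a double bond in the ketene `C=C=O`, and O7-C8 rises to a double bond in the cyanomethyl-substituted ketene `N#CCC=C=O`. The geometries are those optimised in the gas phase, and a solvent model enters by single-point energies on them; each barrier stands above the reactant at its lowest located minimum; every barrier here is an electronic energy at B3LYP-D3(BJ)/def2-SVP. In the gas phase this step's barrier is 46.0 kcal/mol; in a conductor-like polarizable continuum model of toluene it is 42.8 kcal/mol, a shift of -3.2 kcal/mol with the change of medium. Looking at all 55 counted steps of this class, the median shift of the barrier is -2.5 kcal/mol; eight of ten lie between -3.6 kcal/mol and -1.5 kcal/mol; this step, itself counted, lies within that span. Where a further step of this class comes in, its barrier in the gas phase less 2.5 kcal/mol stands for the one in the conductor-like model of toluene, the margin being 1.1 kcal/mol, the farthest that the span runs from its median; the margin is on the shift alone, not on how true the continuum model is. With this step's own numbers the rule reads 46.0 kcal/mol less 2.5 kcal/mol, or 43.5 kcal/mol, and the calculation in the conductor-like model of toluene has 42.8 kcal/mol, and that leaves 0.7 kcal/mol, inside the margin; with nothing taken off the gap would be 3.2 kcal/mol.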